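Look first at the drawing: `COC(=O)[N:9]=[N+:6]=[N-:3].CC(=O)N[C:2](C)=[CH2:8]>>COC(=O)[N:9]1[N:6]=[N:3][C@@:2](C)(NC(C)=O)[CH2:8]1`. What sits on the atoms that react? N9 carries the ester group, N6 is the middle of the three-nitrogen chain, and N3 is its bare end. On the other partner, C2 carries a methyl group and the nitrogen of the acetamide group, while C8 is a plain methylene end. Now read off the change. Two bonds form, N9-C8 and N3-C2, while C8-C2 and N9-N6 each drop to a single bond. The product holds a five-membered ring of three nitrogens and two carbons.

As drawn, from left to right, this step is a 1,3-dipolar cycloaddition of an azide to an alkene.

What might you predict from these structures alone? The forecaster reasoned that the acyl azide would be a fairly reactive dipole and the enamide an activated alkene. It thought the two groups on C2 and the lost amide conjugation should push the barrier up somewhat. For the energy of the whole step, the forecaster reasoned that two pi bonds would trade for two sigma bonds. It also judged that the new ring and the remaining nitrogen-nitrogen double bond should make the step strongly downhill.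

So how high is the climb? First, fix the convention: unless something else is named, barriers are counted from the complex of the two partners and given in electronic energy, in the gas phase, at ωB97M-V/def2-TZVP//B3LYP-D3(BJ)/def2-SVP. The calculation gives a barrier of 30.7 kcal/mol in electronic energy above the complex of the two partners at ωB97M-V/def2-TZVP//B3LYP-D3(BJ)/def2-SVP in the gas phase. The blind forecast of 19.0 kcal/mol for the barrier in electronic energy above the complex of the two partners at ωB97M-V/def2-TZVP//B3LYP-D3(BJ)/def2-SVP in the gas phase turned out 11.7 kcal/mol too low.

Now you can change the kind of energy, one move at a time. Bring in zero-point energy and you reach a barrier of 30.4 kcal/mol in electronic energy with zero-point energy above the complex of the two partners at ωB97M-V/def2-TZVP//B3LYP-D3(BJ)/def2-SVP in the gas phase. Going from electronic energy to electronic energy with zero-point energy at B3LYP-D3(BJ)/def2-SVP in the gas phase moves the barrier, counted from the complex of the two partners, by 0.3 kcal/mol: the two values count as about the same. Enthalpy comes next, with a barrier of 29.7 kcal/mol in enthalpy above the complex of the two partners at ωB97M-V/def2-TZVP//B3LYP-D3(BJ)/def2-SVP in the gas phase. For free energy you find a barrier of 31.4 kcal/mol in free energy (harmonic, 1 atm) above the complex of the two partners at ωB97M-V/def2-TZVP//B3LYP-D3(BJ)/def2-SVP in the gas phase. Going from electronic energy to free energy (harmonic, 1 atm) at B3LYP-D3(BJ)/def2-SVP in the gas phase moves the barrier, counted from the complex of the two partners, by 0.7 kcal/mol: the two values count as about the same.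

What about the soft vibrations? The treatment of low modes after Grimme gives each vibration an entropy between that of a harmonic oscillator and that of a free rotor, the softer the vibration the closer to the rotor, while zero-point energy and enthalpy stay harmonic. With that treatment you get a barrier of 31.4 kcal/mol in free energy (low modes after Grimme, 1 atm) above the complex of the two partners at ωB97M-V/def2-TZVP//B3LYP-D3(BJ)/def2-SVP in the gas phase. The last move is to the other standard state, where you meet a barrier of 31.4 kcal/mol in free energy (harmonic, 1 M) above the complex of the two partners at ωB97M-V/def2-TZVP//B3LYP-D3(BJ)/def2-SVP in the gas phase. Its counterpart with the treated low modes is a barrier of 31.4 kcal/mol in free energy (low modes after Grimme, 1 M) above the complex of the two partners at ωB97M-V/def2-TZVP//B3LYP-D3(BJ)/def2-SVP in the gas phase.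

And where does the step lead? The geometry level gives a reaction energy of -15.3 kcal/mol in electronic energy between the minima at the two ends of the path at B3LYP-D3(BJ)/def2-SVP in the gas phase. The path ends with a reaction energy of -21.7 kcal/mol in electronic energy between the minima at the two ends of the path at ωB97M-V/def2-TZVP//B3LYP-D3(BJ)/def2-SVP in the gas phase. The blind forecast of -36.0 kcal/mol for the reaction energy in electronic energy between the minima at the two ends of the path at ωB97M-V/def2-TZVP//B3LYP-D3(BJ)/def2-SVP in the gas phase turned out 14.3 kcal/mol too low.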